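Start with the groups you can read off the drawing, on and next to the reacting atoms: `CCC=[C:5]=[O:9].CO[C:6](C)=[C:2]=O>>CC/C=[C:5]1/[O:9][C:2](=O)[C@:6]1(C)OC`. As drawn, from left to right, this step is a [2+2] cycloaddition of two ketenes to a 4-alkylidene beta-lactone (the diketene type).

What do you have on the left? Two ketenes, each a chain of carbon, carbon and oxygen joined by two double bonds. In `CCC=[C:5]=[O:9]`, C5 is the central carbon and O9 is its oxygen. Next to C5 stands a terminal carbon that bears one hydrogen and an ethyl group. In `CO[C:6](C)=[C:2]=O`, C2 is the central carbon, with an unlabelled oxygen on it, and C6 is the terminal carbon. What sits on C6? A methoxy group and a methyl group, and no hydrogen. So the reacting atoms are C5 and O9 of one molecule, C2 and C6 of the other.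

Which atoms join? Look at the labels on the right. C6-C5 is a new bond: the terminal carbon with the methoxy group attaches to the central carbon of the other ketene. C2-O9 is the other new bond: the central carbon of the ketene with the methoxy group attaches to the oxygen of the ketene with the ethyl group. What becomes of the double bonds at these atoms? C6-C2 drops to a single bond, and C5-O9 drops to a single bond.

Now read `CC/C=[C:5]1/[O:9][C:2](=O)[C@:6]1(C)OC`: a four-membered ring of C5, O9, C2 and C6 is new. C5 bears a double bond to the carbon with the ethyl group, outside the ring; C2 bears a double bond to oxygen; and C6 is a saturated ring carbon with the methyl and methoxy groups.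

On geometries from B3LYP-D3(BJ)/def2-SVP throughout: electronic energies in the gas phase, with barriers from the separated molecules. This step's barrier reads 13.1 kcal/mol at B3LYP-D3(BJ)/def2-SVP and 16.2 kcal/mol at B3LYP-D3(BJ)/def2-TZVP, a move by +3.1 kcal/mol. Among the 266 steps of its class computed alike the median move is +2.5 kcal/mol; between +1.2 kcal/mol and +3.4 kcal/mol lie eight of ten: this step lies inside that span. For a next step of this class computed alike: add the class's median to the barrier at B3LYP-D3(BJ)/def2-SVP and allow for 1.3 kcal/mol: so near the sum came to the barrier at B3LYP-D3(BJ)/def2-TZVP in eight of ten or more of these steps. For this step too the sum came within the allowance: 15.6 kcal/mol, 0.6 kcal/mol from its barrier at B3LYP-D3(BJ)/def2-TZVP.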